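Notes to self on the ring opening, starting at the reactant end with every bond still as drawn. The reactant is `[H]/N=[C:2]1\[C-:5](O)[C@@H:4](O)[NH2+:3]1`, a ring of four atoms: C2, N3, C4 and C5. C2 carries the exocyclic imine nitrogen. N3 is an ammonium nitrogen with two hydrogens and a formal positive charge. C4 bears a hydroxyl group and one hydrogen. C5 bears the other hydroxyl group and the formal negative charge. The two charges sit inside the same small ring, on atoms that are both joined to C4.

The product is `[H]/N=[C:2](\[C:5](O)=[CH:4]/O)[NH2:3]`, an open chain. Reading one structure against the other: N3-C4 breaks, and that opens the ring. C5-C4 rises to a double bond, so the two hydroxyl-bearing carbons end up as an enediol unit. N3 stays on C2 as a neutral amino group, and both formal charges are gone. The bonds from C2 to C5 and to N3 are drawn single on both sides, so I leave them alone. The whole reaction is `[H]/N=[C:2]1\[C-:5](O)[C@@H:4](O)[NH2+:3]1>>[H]/N=[C:2](\[C:5](O)=[CH:4]/O)[NH2:3]`, and the reacting atoms at the transition state are just the four ring atoms.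

Questions to carry along the path. How long is N3-C4 at each point I look at, and how much bond is left in it? Where does the transition state lie? How high is the barrier? Does the path have any stop on the way?

Conventions, once. For bonding, by bond order is meant the Wiberg bond order in the IAO basis. For energies, unless something else is named, an energy here is an electronic energy at B3LYP-D3(BJ)/def2-SVP in the gas phase, and a barrier is counted from the minimum at the reactant end of the path.

On the last question, the path runs in one stage.

Now walk from the reactant end. The thing to watch is the distance between the ammonium nitrogen and the hydroxyl-bearing carbon next to it. On the climb the calculation gives this much: 24% into the stretch of the path in which the bonds change, the electronic energy at B3LYP-D3(BJ)/def2-SVP in the gas phase stands at 9.9 kcal/mol above the minimum at the reactant end of the path; N3-C4 is 1.83 Å long (bond order 0.63).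

Next, the top. According to the calculation, the transition state comes at 39% of the stretch of the path in which the bonds change. For the height, the calculation gives a 12.1 kcal/mol barrier in electronic energy above the minimum at the reactant end of the path at B3LYP-D3(BJ)/def2-SVP in the gas phase. Single points on the same geometries give a 14.7 kcal/mol barrier in electronic energy above the minimum at the reactant end of the path at ωB97M-V/def2-TZVP//B3LYP-D3(BJ)/def2-SVP in the gas phase. As for its character, judged by how far the bond changes have come, the transition state is central. For the breaking bond itself, the calculation finds that N3-C4 is half changed at 44% of the stretch of the path in which the bonds change.

Past the top, keep looking at the same pair of atoms and ask what is left between them once the chain is open. At the product end of the stretch the calculation has it that 99% into the stretch of the path in which the bonds change, the electronic energy at B3LYP-D3(BJ)/def2-SVP in the gas phase stands at -12.7 kcal/mol above the minimum at the reactant end of the path; N3-C4 is 2.41 Å long (bond order 0.05).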